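The hydrogen member is `C[C:7](C)=[O+:6][O-:4].C[OH:5]>>C[C:7](C)([O:6][OH:4])[O:5]C`, and the trifluoroacetyl member is `O=C(C[C:7](CC(=O)C(F)(F)F)=[O+:6][O-:4])C(F)(F)F.C[OH:5]>>C[O:5][C:7](CC(=O)C(F)(F)F)(CC(=O)C(F)(F)F)[O:6][OH:4]`. The two reactions shown share their class: either one, taken from left to right as drawn, is an addition of the O-H bond of a single water or alcohol molecule across a carbonyl oxide, computed in the gas phase.

Both reactions use the same reacting unit and the same partner. On the left-hand side of each stand a carbonyl oxide, with C7 double-bonded to O6 and O6 carrying O4, and methanol, whose O5 carries H5. As drawn, the carbonyl oxide has a positive formal charge on O6 and a negative one on O4. On the right-hand side of each stands one neutral molecule, with O5 and O6 both on C7. Reading from left to right, two bonds are new, C7-O5 and O4-H5, and O5-H5 breaks. C7-O6 drops to a single bond, and both formal charges are gone.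

The two members differ in one group. The hydrogen member has a methyl group on each flank of C7. In the trifluoroacetyl member, one hydrogen on each of those two carbons is replaced by a trifluoroacetyl group, which makes two such groups and turns both carbons into methylene carbons. Neither group sits on a reacting atom. Each is bonded to a methylene carbon, and that methylene carbon is the neighbour of C7. On the right-hand side both groups occupy this same position, one carbon away from C7.

The four reaction energies are electronic energies, computed at B3LYP-D3(BJ)/def2-SVP; lower means further towards the negative; at 1.0 kcal/mol or less apart, two reaction energies are too close to call; reactants and products keep their gas-phase structures, and the solvent model is applied to these in a single-point calculation; both reaction energies are defined alike: the difference between the separate, relaxed molecules of the two sides, with the left-hand side subtracted.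

Taken in the gas phase, the reaction energy is -43.7 kcal/mol in the hydrogen member's case and -47.5 kcal/mol in the trifluoroacetyl member's: a difference of 3.8 kcal/mol, and the trifluoroacetyl member lies lower.

The hydrogen member has a reaction energy of -39.8 kcal/mol in a conductor-like polarizable continuum model of toluene, the trifluoroacetyl member one of -42.7 kcal/mol; the two differ by 2.9 kcal/mol, with the trifluoroacetyl member the lower.

The difference, the trifluoroacetyl member's reaction energy less the hydrogen member's, is what a formal exchange would cost or give: the trifluoroacetyl member's reaction forwards together with the hydrogen member's backwards.

As the medium changes, the hydrogen member's reaction energy shifts by +3.9 kcal/mol, the trifluoroacetyl member's by +4.8 kcal/mol: the difference goes from -3.8 kcal/mol to -2.9 kcal/mol, a change of 0.9 kcal/mol.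

From 95 reactions of this class 132 pairs were formed and counted: a pair's difference changes by a median of 0.3 kcal/mol, against 3.6 kcal/mol for a reaction energy alone, both as sizes; in eight pairs out of ten the change is 0.7 kcal/mol or less; for the 87 pairs that can be ranked in the gas phase, the ranking in the conductor-like model of toluene is the same in 81, reversed in none and too close to call in 6; this pair was itself counted.

On a further pair from this class, carry the difference in the gas phase over unchanged; eight times out of ten the difference in the conductor-like model of toluene lies within 0.7 kcal/mol of that; in 81 of the 87 ranked pairs the lower member stays the same; single reaction energies are shifted at least twice as much, 3.6 kcal/mol against 0.3 kcal/mol in the median; agreement between the two settings is counted; the accuracy of the continuum model is a separate matter.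

Held against that rule, this pair's difference changes by 0.9 kcal/mol, outside the rule's 0.7 kcal/mol; the ranking is the same both times: the trifluoroacetyl member lies lower in the gas phase and in the conductor-like model of toluene.

How often such an estimate holds was counted on some computed cases of the class; for further cases it may hold less often.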